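`Fc1cc(F)cc(-c2ccc[n:7]c2)c1.C[C:2](=[O:6])[O:4][OH:1]`

N7-O1 forms, H1-O6 forms, O1-H1 breaks and O1-O4 breaks, with their heavy atoms labelled in the reaction as drawn: `Fc1cc(F)cc(-c2ccc[n:7]c2)c1.C[C:2](=[O:6])[O:4][OH:1]>>Fc1cc(F)cc(-c2ccc[n+:7]([O-:1])c2)c1.C[C:2]([OH:6])=[O:4]`. As drawn, from left to right, this step is an oxidation of a pyridine at nitrogen to its N-oxide by a peracid.

Two molecules stand on the left. The first, `Fc1cc(F)cc(-c2ccc[n:7]c2)c1`, is built on a six-membered pyridine ring with N7 as its one ring nitrogen. N7 has two ring carbons as neighbours and carries neither a hydrogen nor a formal charge. A phenyl ring is joined to the pyridine at a carbon separated from N7 by one ring carbon, and this phenyl ring has two fluorines, both meta to that link. The second molecule, `C[C:2](=[O:6])[O:4][OH:1]`, is peracetic acid. Its C2 bears a methyl group, a double bond to O6 and a single bond to O4. O4 is tied to O1 through the peroxide bond, and O1 carries H1.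

Two molecules stand on the right as well. In `[O-:1][n+:7]1cccc(-c2cc(F)cc(F)c2)c1`, N7-O1 is the new bond, with a formal plus charge on N7 and a formal minus charge on O1, which has N7 as its one partner. O1 passes from O4 to N7: O1-O4 breaks. H1 passes from O1 to O6: O1-H1 breaks, and H1-O6 forms. The second product, `C[C:2](=[O:4])[OH:6]`, is acetic acid, with O6 as its hydroxyl oxygen. C2-O6 drops to a single bond, and O4-C2 rises to a double bond.

Each reaction energy is taken between the separate, relaxed molecules of the two sides; the energies are electronic, in the gas phase; both levels are run on one set of geometries, from B3LYP-D3(BJ)/def2-SVP. This step's reaction energy reads -25.3 kcal/mol at B3LYP-D3(BJ)/def2-SVP and -21.3 kcal/mol at ωB97M-V/def2-TZVP: the reaction energy shifts by +4.0 kcal/mol. Within the class, over 58 counted steps, the shift has its median at +4.1 kcal/mol; +3.8 kcal/mol to +5.0 kcal/mol holds eight of ten; this step is among those counted and lies inside that span. For a further step in this class, its reaction energy at B3LYP-D3(BJ)/def2-SVP plus 4.1 kcal/mol stands for the one at ωB97M-V/def2-TZVP, allowing 0.9 kcal/mol, that span's farthest reach from its median; that margin is on the change of level alone. This step by the rule: -25.3 kcal/mol plus 4.1 kcal/mol comes to -21.2 kcal/mol; at ωB97M-V/def2-TZVP the calculation gives -21.3 kcal/mol, a gap of 0.1 kcal/mol, inside the margin.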